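`FC(F)(F)c1cccc(/[CH:9]=[CH:5]/[O:7][CH2:6][CH:8]=[CH2:4])c1`

Notes to self, for later. Start with the ring. Six atoms take part: C9, C5, O7, C6, C8 and C4, and in `FC(F)(F)c1cccc(/[CH:9]=[CH:5]/[O:7][CH2:6][CH:8]=[CH2:4])c1` they still lie along an open chain. C9 carries the aryl ring with its trifluoromethyl group. C9 and C5 share one double bond, C8 and C4 share another, and O7 links C5 to C6. The chain ends, C9 and C4, are the atoms that have to meet.

The step as drawn: `FC(F)(F)c1cccc(/[CH:9]=[CH:5]/[O:7][CH2:6][CH:8]=[CH2:4])c1>>FC(F)(F)c1cccc([C@@H:9]([CH2:4][CH:8]=[CH2:6])[CH:5]=[O:7])c1`. C9-C4 forms and O7-C6 breaks. C5-O7 rises to a double bond, and C6-C8 rises to a double bond. C9-C5 drops to a single bond, and C8-C4 drops to a single bond. No hydrogen moves and no atom leaves. C5 ends up as an aldehyde carbon, C6 as a terminal methylene, and C4 as the methylene joined to C9.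

The two paths share this reactant and these bonds, and they go by name: chair and boat. At the saddle point the six atoms lie roughly as in the chair form of cyclohexane on one path, and roughly as in its boat form on the other. The chair path ends at `[CH2:6]=[CH:8][CH2:4][C@H:9]([CH:5]=[O:7])c1cccc(C(F)(F)F)c1` and the boat path at `[CH2:6]=[CH:8][CH2:4][C@@H:9]([CH:5]=[O:7])c1cccc(C(F)(F)F)c1`, two drawings that are mirror images. The hand drawn is arbitrary: the reactant is achiral, and each path gives both enantiomers.

Open questions: how far have the two drawn bonds come at each saddle point? How high is each barrier? Where do the two saddle points differ?

Boat path now. In the calculation, its saddle point has 2.46 Å for C9-C4 and 2.02 Å for O7-C6 at the boat transition state. To say how far a bond has come I use bond orders, and the bond orders are of Wiberg's kind, in the IAO basis, at B3LYP-D3(BJ)/def2-SVP. Here C9-C4 stands at 25% of its change in bond order at the boat transition state, and O7-C6 stands at 62% of its change in bond order.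

Same look at the chair path. The optimised saddle point has 2.39 Å for C9-C4 and 1.96 Å for O7-C6 at the chair transition state. On this path C9-C4 stands at 28% of its change in bond order, and O7-C6 stands at 57% of its change in bond order.

Now the energies. Unless something else is named, an energy here is an electronic energy at ωB97M-V/def2-TZVP on geometries from B3LYP-D3(BJ)/def2-SVP in the gas phase, and a barrier is counted from the reactant at its lowest located minimum. In the calculation, from the chair path to the boat path the barrier in electronic energy above the reactant at its lowest located minimum at ωB97M-V/def2-TZVP//B3LYP-D3(BJ)/def2-SVP in the gas phase goes up by 4.1 kcal/mol, from 31.6 kcal/mol to 35.7 kcal/mol. The chair path is favoured over the boat path, of the paths computed. For a second pair of barriers, the barrier in electronic energy above the reactant at its lowest located minimum at B3LYP-D3(BJ)/def2-SVP in the gas phase on the chair path, 26.2 kcal/mol, is lower than that on the boat path, 29.6 kcal/mol. And the step from reactant to product, taken whole? The reaction energy in electronic energy between the separate, relaxed molecules of the two sides at ωB97M-V/def2-TZVP//B3LYP-D3(BJ)/def2-SVP in the gas phase on the chair path, -15.8 kcal/mol, and that on the boat path, -16.2 kcal/mol, are about the same. The small gap between them can only come from the conformers computed.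

Next, the saddle points themselves, one question at a time. Where along the path does each one stand? The transition state is central in both paths. Which drawn bond has come further on the boat path? At the boat transition state, C9-C4 is less advanced than O7-C6. And on the chair path? O7-C6 is further along than C9-C4 at the chair transition state.

Set the two geometries side by side, starting with the bond that forms. Computed, C9-C4 at the chair transition state, 2.39 Å, is shorter than that bond at the boat transition state, 2.46 Å. For the bond that breaks, O7-C6 at the chair transition state, 1.96 Å, is shorter than that bond at the boat transition state, 2.02 Å. What about the share of the bond-order change at C9-C4? The share of its change in bond order that C9-C4 has made at the chair transition state, 28%, and that at the boat transition state, 25%, are about the same.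

Does the C9-C4 distance at the transition state go along with the barrier?

In this pair the lower barrier in electronic energy above the reactant at its lowest located minimum at ωB97M-V/def2-TZVP//B3LYP-D3(BJ)/def2-SVP in the gas phase goes with the shorter C9-C4 distance at the transition state.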